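`CC[S+:7]([CH2:1][CH3:9])[CH-:6]C(C)(C)C>>[CH2:9]=[CH2:1].CC[S:7][CH2:6]C(C)(C)C`

`CC[S+:7]([CH2:1][CH3:9])[CH-:6]C#N>>[CH2:9]=[CH2:1].CC[S:7][CH2:6]C#N`

The two reactions shown share their class: either one, taken from left to right as drawn, is an alpha',beta elimination of a free sulfonium ylide over five centres, the ylide carbon taking the beta hydrogen, giving an alkene and a sulfide.

One group changes between the two structures: a tert-butyl group on C6 in the tert-butyl member, a cyano group on C6 in the cyano member. On the left-hand side of each reaction stands one molecule, a sulfonium ylide. Its sulfur, S7, carries a formal positive charge and three carbon substituents: a plain ethyl group, a second ethyl group joined through C1, whose methyl carbon C9 holds H9, and C6. C6 carries a formal negative charge, one hydrogen and the changed group. On the right-hand side stand two molecules: ethene, made of C1 and C9, and a neutral sulfide in which S7 links the plain ethyl group to C6. The right-hand side has a new bond, H9-C6, and the bonds H9-C9 and C1-S7 are gone. C9-C1 rises to a double bond. Both formal charges are gone as well, and C6 now holds two hydrogens. In the ylide the changed group sits directly on C6, the carbon of the new bond and the bearer of the formal negative charge. In the sulfide it sits on that same C6, one atom from S7.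

One definition serves both members: right-hand side less left-hand side, taken between the separate, relaxed molecules of the two sides; the structures of reactants and products were optimised once, in the gas phase, and both media use them; lower means further towards the negative; at 1.0 kcal/mol or less apart, two reaction energies are too close to call; what is compared throughout is the electronic reaction energy at B3LYP-D3(BJ)/def2-SVP.

In the gas phase the reaction energy of the tert-butyl member is -29.6 kcal/mol and that of the cyano member -8.7 kcal/mol: the tert-butyl member is lower in reaction energy by 20.9 kcal/mol.

Taken in a conductor-like polarizable continuum model of acetonitrile, the reaction energy is -30.0 kcal/mol in the tert-butyl member's case and -5.7 kcal/mol in the cyano member's: the tert-butyl member is lower in reaction energy by 24.3 kcal/mol.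

The difference, the cyano member's reaction energy less the tert-butyl member's, is itself a reaction energy: that of a formal exchange, the cyano member's reaction run forwards and the tert-butyl member's run backwards.

As the medium changes, the tert-butyl member's reaction energy shifts by -0.4 kcal/mol, the cyano member's by +3.0 kcal/mol; the difference was +20.9 kcal/mol and becomes +24.3 kcal/mol: a change of 3.4 kcal/mol.

For 45 counted pairs from 38 reactions of the class, by size, reaction energies shift by 0.8 kcal/mol in the median and differences change by 0.5 kcal/mol; eight in ten differences change by no more than 1.0 kcal/mol; ranking is possible in the gas phase for 33 pairs: in the conductor-like model of acetonitrile the ranking comes out the same in 32, opposite in none, too close to call in 1; the pairs counted for the class include this pair.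

If a further pair from the class is to be judged, the difference in the gas phase is kept as the estimate in the conductor-like model of acetonitrile, with 1.0 kcal/mol either way covering eight cases out of ten; the lower member stays the lower in 32 of 33 pairs that can be ranked; a difference changes by 0.5 kcal/mol in the median, a reaction energy on its own shifts by 0.8 kcal/mol: more, though not twice as much; what is measured is the change of medium, not the error of the continuum model.

In this pair the difference changes by 3.4 kcal/mol, outside the rule's 1.0 kcal/mol; and the tert-butyl member keeps the lower reaction energy from the gas phase to the conductor-like model of acetonitrile.

How often such an estimate holds was counted on some computed cases of the class; for further cases it may hold less often.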